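How far along its path does the saddle point of this step lie, and where does that place the step among the others of its class? The answer begins at the reactant end of the path, before any bond has started to change. The reaction as drawn is `Cl[C@H:4]1[CH:1]=[CH:9][CH2:3]1>>Cl/[CH:4]=[CH:1]\[CH:9]=[CH2:3]`. The step drawn here, read from left to right, is an electrocyclic ring opening of a cyclobutene. The step has one reactant and one product, and no other molecule enters.

The reactant, `Cl[C@H:4]1[CH:1]=[CH:9][CH2:3]1`, needs reading atom by atom. It is a ring of four carbon atoms that holds one carbon-carbon double bond and carries one chlorine atom. Going round the ring, the atoms are C4, C1, C9 and C3, and C3 closes back onto C4. C1 and C9 are the doubly bonded pair, and each bears one hydrogen. C4 is the saturated ring carbon that bears the chlorine atom and one hydrogen, and it is drawn as a stereocentre. C3 is a methylene carbon with two hydrogens. Apart from the chlorine atom, the molecule carries no group other than hydrogen. In the ring, the single bond C4-C3 lies opposite the double bond C1-C9.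

The product, `Cl/[CH:4]=[CH:1]\[CH:9]=[CH2:3]`, has no ring. It is an open chain with two double bonds and the chlorine atom on one terminus, and it is an isomer of the reactant. The chain runs C4, C1, C9, C3. C4 bears the chlorine atom and one hydrogen, C1 and C9 bear one hydrogen each, and C3 is a methylene end. The stereocentre at C4 is gone, and the chain is drawn with the chlorine atom and C9 on the same side of the double bond C4-C1.

Set side by side, the two drawings differ at four bonds. C4-C3 breaks. C4-C1 rises to a double bond. C9-C3 rises to a double bond. C1-C9 drops to a single bond. Every hydrogen stays on its carbon, and the chlorine atom stays on C4. So the chlorine atom sits on one end of the breaking bond, and the other end, C3, bears two hydrogens.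

Counted from the minimum at the reactant end of the path, the energies are electronic, at B3LYP-D3(BJ)/def2-SVP in the gas phase; how far a bond has come is measured by the share made of its change in Wiberg bond order from end to end of the path. The barrier comes to 44.3 kcal/mol, the reaction energy to -9.2 kcal/mol. The saddle point has C4-C3 at 2.20 Å (bond order 0.59). There the breaking bond has come 45% of its way; in its class, 210 steps computed alike, the median is 45% and eight of ten lie between 41% and 49%: this step lies inside that span. Up to a reaction energy of -9.5 kcal/mol, their median, these steps make up the more downhill half, with saddle points at a median of 46%; the other half at 43%: 3 points apart, the more downhill half the further along, but step by step no tie bears it out (a correlation of +0.08 between reaction energy and progress): in this class the two halves do not part clearly; this step is of the less downhill half. Three classes, computed alike and ordered by their median reaction energies, each with that median and, behind it, the median of how far the bonds have come at its saddle points: a loss of carbon dioxide from a dioxazolone to an isocyanate (the Lossen type), 65 steps: -46.0 kcal/mol, 45%; a transfer of two hydrogens from an amine borane to an imine, 36 steps: -19.1 kcal/mol, 38%; this step's class, 210 steps: -9.5 kcal/mol, 45%. Within 4 points of the median of this step's class: there lie eight of ten or more of its steps, and so much a next step of the class has to allow for.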